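`[H]/N=[C:3](\[C:5](C)=[N:1]\[H])[CH:8](N)[CH3:6]`

Two imine groups sit on neighbouring carbons of the reactant, an open chain of five carbons. C3 and C5 are the imine carbons, each double-bonded to a nitrogen that bears one hydrogen; N1 is the nitrogen on C5, and C5 also carries a methyl group. C8, joined to C3, bears an amino group and one hydrogen, and C6 beside it is a methyl carbon that holds H6. The reaction as drawn is `[H]/N=[C:3](\[C:5](C)=[N:1]\[H])[CH:8](N)[CH3:6]>>N[CH:8]=[CH2:6].C[C:5]([NH2:1])=[C:3]=N`. A class here gathers steps in which the same bonds change; in this step a hydrogen-nitrogen bond forms, a carbon-carbon bond breaks, a carbon-hydrogen bond breaks, two carbon-carbon single bonds become double bonds and a carbon-nitrogen double bond becomes a single bond; its fellow members are steps that start from one molecule, from a public data set, recomputed here. For the class it counts which bonds change and which of them share an atom, nothing else in the molecule; no member has more than 9 non-hydrogen atoms. One molecule gives two in this step. At the saddle point the reacting atoms N1, H6, C6, C8, C3 and C5 form a ring of six atoms. The N1-H6 bond forms and the C6-H6 bond breaks, and the C8-C3 bond breaks as well. C8-C6 rises to a double bond, which gives aminoethene, with C8 and C6 as its alkene carbons. In the other product C3-C5 rises to a double bond and C5-N1 drops to a single bond: C3 now bears two double bonds, one to C5 and one to its own nitrogen, and N1 is an amino nitrogen on C5, holding the former H6. Measured from the minimum at the reactant end of the path, the two barriers share one level, B3LYP-D3(BJ)/def2-SVP in the gas phase, which also gave geometries and harmonic frequencies; in this class one molecule passes through the saddle point. A barrier with zero-point energy is the electronic barrier plus the change in the energy that vibrations retain at absolute zero. The electronic barrier of this step, 59.5 kcal/mol, becomes 53.7 kcal/mol with zero-point energy: the correction amounts to -5.8 kcal/mol. Among 33 steps of this class the correction runs from -5.4 kcal/mol to -3.7 kcal/mol in four cases of five, with -4.7 kcal/mol as its median; the step told here lies under that range. The rule to carry over: electronic barrier less 4.7 kcal/mol gives the barrier with zero-point energy, within 1.0 kcal/mol for at least four in five counted steps. Here: 54.8 kcal/mol with the median correction, 53.7 kcal/mol by the calculation: 1.1 kcal/mol apart, outside the margin. This step's electronic barrier is better taken from ωB97M-V/def2-TZVP, which on the same geometries gives 67.4 kcal/mol.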